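`N/[CH:4]=[C:7](\O)[CH:9]=[O:6]`

Four atoms carry every change of this step: C4, C7, C9 and O6, and at the saddle point they form a ring of four atoms. The reactant `N/[CH:4]=[C:7](\O)[CH:9]=[O:6]` is an open chain. C4 bears the amino group and is drawn with a double bond to C7; C7 bears the hydroxyl group and is joined by a single bond to the aldehyde carbon C9, whose double bond goes to O6. In the product `N[CH:4]1[O:6][CH:9]=[C:7]1O` the chain has closed on itself. C4-O6 forms. C7-C4 drops to a single bond, C7-C9 rises to a double bond, and C9-O6 drops to a single bond. One bond forms and none breaks; the remaining three bonds exchange their drawn orders around the new cycle. The amino group and the hydroxyl group stay on their carbons throughout.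

The structures say which bonds change, but they give no height for the saddle point. How high is the barrier of this closure? How does that number depend on the level at which the energy is evaluated? What is the share of the dispersion term in it? An energy needs a convention: the level is B3LYP-D3(BJ)/def2-SVP in the gas phase and the energies are given in electronic energy, unless something else is named; a barrier is counted from the minimum at the reactant end of the path. The saddle point and the two minima were optimised at this level, and each of the other levels enters as a single-point energy on those structures.

The shifts come before the barriers. For the dispersion correction, at B3LYP-D3(BJ)/def2-SVP, in electronic energy, the D3(BJ) dispersion term moves the barrier, counted from the minimum at the reactant end of the path, by 0.0 kcal/mol, which counts as about the same. Next in the sequence of levels, going from B3LYP-D3(BJ)/def2-SVP to M06-2X/def2-TZVP//B3LYP-D3(BJ)/def2-SVP, in electronic energy in the gas phase, moves the barrier, counted from the minimum at the reactant end of the path, by 0.4 kcal/mol, which counts as about the same. For the remaining level, going from B3LYP-D3(BJ)/def2-SVP to ωB97M-V/def2-TZVP//B3LYP-D3(BJ)/def2-SVP, in electronic energy in the gas phase, lowers the barrier, counted from the minimum at the reactant end of the path, by 2.6 kcal/mol.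

The barriers themselves are taken in the same sequence of levels. In summary of the computed values, with the saddle point and the minima on both sides kept as optimised at B3LYP-D3(BJ)/def2-SVP, the barrier in electronic energy above the minimum at the reactant end of the path in the gas phase comes to 43.4 kcal/mol at B3LYP-D3(BJ)/def2-SVP, 43.3 kcal/mol at B3LYP/def2-SVP, 42.9 kcal/mol at M06-2X/def2-TZVP and 40.8 kcal/mol at ωB97M-V/def2-TZVP.

The reaction energy of the closure is a separate question, asked between the open chain and the closed product. The optimisation level yields a reaction energy in electronic energy between the minima at the two ends of the path at B3LYP-D3(BJ)/def2-SVP in the gas phase that comes to 35.3 kcal/mol. With the dispersion term left out, the result is a reaction energy in electronic energy between the minima at the two ends of the path at B3LYP/def2-SVP//B3LYP-D3(BJ)/def2-SVP in the gas phase that comes to 35.1 kcal/mol. The third level in the sequence gives a reaction energy in electronic energy between the minima at the two ends of the path at M06-2X/def2-TZVP//B3LYP-D3(BJ)/def2-SVP in the gas phase that comes to 29.8 kcal/mol. The calculation at the fourth level arrives at a reaction energy in electronic energy between the minima at the two ends of the path at ωB97M-V/def2-TZVP//B3LYP-D3(BJ)/def2-SVP in the gas phase that comes to 29.3 kcal/mol.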